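Notes to self on the ring opening of `[H]/N=C1/C(=C)[C@@:8]2(C)[CH-:6][N@@H+:5]12`. One bond has to go: N5-C8 breaks. As drawn, no bond forms. C8-C6 rises to a double bond in the product `[H]/N=C1/C(=C)[C:8](C)=[CH:6][NH:5]1`. N5-C6 is drawn single on both sides, and I leave it at that.

What the drawing shows. N5, C6 and C8 make up a three-membered ring in the starting structure. N5 carries a formal positive charge and one hydrogen; C6 carries a formal negative charge and one hydrogen; C8 carries the methyl group. That small ring shares the N5-C8 edge with a four-membered ring, which also holds the carbon bearing the imine nitrogen and the carbon bearing the exocyclic methylene group. Take the shared edge away and the two small rings merge into one five-membered ring, with C6 sitting between N5 and C8. The formal charges are gone in the product: N5 is a neutral ring nitrogen with its hydrogen, and C6 is an ordinary alkene carbon. The imine and the methylene group are drawn the same on both sides.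

At the saddle point the reacting atoms form a ring of three atoms, namely N5, C6 and C8.

Questions to carry along the path. How long is the breaking bond at each stop, and what bond order is left in it? Where on the path does the transition state lie? How high is the barrier, and what does a second level make of it? Where does the energy stand near the product end?

Conventions, so I never have to look them up again: bond orders are Wiberg bond orders in the IAO basis, and what follows is electronic energy at B3LYP-D3(BJ)/def2-SVP in the gas phase wherever nothing else is named, with each barrier counted from the minimum at the reactant end of the path.

On the overall shape, the path has a single stage.

Now walk it from the reactant end. The thing to watch on the way up is the shared edge of the two small rings. 27% into the stretch of the path in which the bonds change, the electronic energy at B3LYP-D3(BJ)/def2-SVP in the gas phase stands at 3.9 kcal/mol above the minimum at the reactant end of the path; N5-C8 is 1.67 Å long (bond order 0.70).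

Next question: where is the top? In the calculation, the transition state comes at 49% of the stretch of the path in which the bonds change. There is also a verdict by bond progress: judged by how far the bond changes have come, the transition state is early. For the breaking bond itself, N5-C8 reaches half of its change at 60% of the stretch of the path in which the bonds change.

How high is the top? The path's own level yields a barrier of 5.1 kcal/mol in electronic energy above the minimum at the reactant end of the path at B3LYP-D3(BJ)/def2-SVP in the gas phase. A single-point check on the same geometries comes out as a barrier of 6.5 kcal/mol in electronic energy above the minimum at the reactant end of the path at ωB97M-V/def2-TZVP//B3LYP-D3(BJ)/def2-SVP in the gas phase.

Last stop, close to the product end of the stretch. What to look at there is again the distance between N5 and C8, what bond order remains, and on which side of the starting minimum the energy now stands. 96% into the stretch of the path in which the bonds change, the electronic energy at B3LYP-D3(BJ)/def2-SVP in the gas phase stands at 5.3 kcal/mol below the minimum at the reactant end of the path; N5-C8 is 1.95 Å long (bond order 0.16).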